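The bonds to make and break are read from `O=c1o[cH:9][c:8](C(F)(F)F)[cH:3][cH:2]1.CC(C)(C)[C:6]#[CH:4]>>CC(C)(C)[C:6]1=[CH:4][C@H:2]2C(=O)O[C@@H:9]1[C:8](C(F)(F)F)=[CH:3]2`: C2-C4 and C9-C6 form, and none breaks. The step drawn here, read from left to right, is a Diels-Alder reaction of a 2-pyrone with an alkyne. The pyrone is a six-membered unsaturated lactone: its ring holds one oxygen, one carbonyl carbon and four further carbons. The second molecule is a terminal alkyne with a tert-butyl group on its internal carbon. In the pyrone, C2 stands beside the carbonyl carbon and carries a hydrogen, and C9 stands beside the ring oxygen and carries a hydrogen. C3 carries a hydrogen, and C8 carries the trifluoromethyl group. The ring's drawn carbon-carbon double bonds are C2-C3 and C8-C9. In the alkyne, C4 is the terminal carbon with its hydrogen, C6 bears the tert-butyl group, and C4-C6 is the triple bond. The new bond C2-C4 joins the terminal alkyne carbon to the ring carbon beside the carbonyl group. The new bond C9-C6 joins the carbon bearing the tert-butyl group to the ring carbon beside the ring oxygen. C2-C3 drops to a single bond, C8-C9 drops to a single bond, and C3-C8 rises to a double bond. C4-C6 drops to a double bond. The product `CC(C)(C)[C:6]1=[CH:4][C@@H:2]2[CH:3]=[C:8](C(F)(F)F)[C@H:9]1OC2=O` is a bridged bicyclic lactone with C2 and C9 as its bridgehead carbons, each drawn with a defined configuration. Three bridges link them: C4-C6, C3-C8, and the carbonyl carbon with the ring oxygen. One set of geometries, optimised at B3LYP-D3(BJ)/def2-SVP, serves both levels; reaction energies are differences between the separate, relaxed molecules of the two sides; the energies are electronic, in the gas phase. The reaction energy of this step is -29.8 kcal/mol at B3LYP/def2-SVP, -40.3 kcal/mol at B3LYP-D3(BJ)/def2-SVP; the shift is -10.5 kcal/mol. In this class, with 389 steps counted, the shift has a median of -9.0 kcal/mol, eight of ten from -10.6 kcal/mol to -7.8 kcal/mol; this step, one of those counted, lies inside that span. With a further step of this class in hand, take 9.0 kcal/mol off the value at B3LYP/def2-SVP, and the result estimates its reaction energy at B3LYP-D3(BJ)/def2-SVP, give or take 1.6 kcal/mol, as far as that span reaches from the median; the margin tells how well the one level can stand in for the other in this class, not how accurate either is. For this step the rule yields -29.8 kcal/mol less 9.0 kcal/mol, that is -38.8 kcal/mol, against -40.3 kcal/mol at B3LYP-D3(BJ)/def2-SVP; the difference, 1.5 kcal/mol, is inside the margin.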